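`CCC[C:6]1=[C:8](Cl)[CH2:7][S:2](=O)(=O)[CH2:5]1`

I begin with what hangs on the ring. The ring has five atoms. It holds one sulfur and four carbons. C6 carries a propyl chain. C8 carries a chlorine, and C6 and C8 share the ring double bond. C5 is a methylene group next to C6. C7 is a methylene group next to C8. Both methylene groups are bonded to S2, and S2 carries two oxygens. The ring is not symmetric. One methylene group neighbours the carbon with the propyl chain. The other neighbours the carbon with the chlorine. So C5 and C7 are different ends, and I keep them apart.

Written out, the step is `CCC[C:6]1=[C:8](Cl)[CH2:7][S:2](=O)(=O)[CH2:5]1>>CCC[C:6]([C:8](Cl)=[CH2:7])=[CH2:5].O=[S:2]=O`.

The step drawn here, read from left to right, is a cheletropic loss of sulfur dioxide from a 3-sulfolene to a diene.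

Now I list the bonds. C7-S2 breaks. C5-S2 breaks. C7-C8 rises to a double bond. C6-C5 rises to a double bond. C8-C6 drops to a single bond. The sulfur leaves with its two oxygens. The four carbons stay linked as a chain, in the sequence C5, C6, C8, C7. The propyl chain stays on C6 and the chlorine stays on C8.

What should happen, going by the structures alone? The forecaster reasoned that both carbon-sulfur bonds would loosen in the same transition state. It expected a single stage with no intermediate on the way. The forecaster thought that the two breaking bonds would differ, since C6 bears the propyl chain and C8 bears the chlorine. It reasoned that a stretch of C5-S2 would spread an allylic system over C5, C6 and C8 and place the chlorine at its end. Its lone pairs should help the carbon there. With C7-S2 in the lead, the chlorine should sit in the central allylic position and help less. The forecaster concluded that C5-S2 would change before C7-S2. The forecaster judged that the transition state would be central, with both carbon-sulfur bonds stretched and the sulfur dioxide still bound. The forecaster thought that two strong carbon-sulfur bonds would have to stretch before the conjugation of the diene came in. It assumed that the propyl chain and the chlorine would lower the barrier slightly from that of the parent ring.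

Now I follow the path. I need a convention for the energies. Energies are given in electronic energy at B3LYP-D3(BJ)/def2-SVP in the gas phase, unless something else is named, and a barrier is counted from the minimum at the reactant end of the path. I need one for the bonds as well. The bond orders are of Wiberg's kind, in the IAO basis and the charges are IAO charges.

My first stop lies on the climb. I look at the two carbon-sulfur bonds there, at their lengths and their orders. 25% into the stretch of the path in which the bonds change, the electronic energy at B3LYP-D3(BJ)/def2-SVP in the gas phase stands at 13.7 kcal/mol above the minimum at the reactant end of the path; C7-S2 is 1.96 Å long (bond order 0.64), C5-S2 is 2.10 Å long (0.56).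

Next I look for the top of the climb. Where does it lie? The transition state comes at 51% of the stretch of the path in which the bonds change. The blind forecast that the transition state would be central holds: judged by how far the bond changes have come, the transition state is central.

How high is it? The calculation gives a barrier of 20.9 kcal/mol in electronic energy above the minimum at the reactant end of the path at B3LYP-D3(BJ)/def2-SVP in the gas phase. Beside it stands a barrier of 35.1 kcal/mol in electronic energy above the minimum at the reactant end of the path at ωB97M-V/def2-TZVP//B3LYP-D3(BJ)/def2-SVP in the gas phase. On the height, the blind forecast of 32.0 kcal/mol for the barrier in electronic energy above the minimum at the reactant end of the path at B3LYP-D3(BJ)/def2-SVP in the gas phase lies 11.1 kcal/mol over the calculated value.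

I go back to the molecule at the top. The two carbon-sulfur bonds are again what I read. 51% into the stretch of the path in which the bonds change, the electronic energy at B3LYP-D3(BJ)/def2-SVP in the gas phase stands at 20.9 kcal/mol above the minimum at the reactant end of the path; C7-S2 is 2.21 Å long (bond order 0.40), C5-S2 is 2.42 Å long (0.29).

The point at 51% of that stretch is not the path's end: its energy stands 18.0 kcal/mol above the minimum at the product end of the path. The step comes out with a 2.9 kcal/mol reaction energy in electronic energy between the minima at the two ends of the path at B3LYP-D3(BJ)/def2-SVP in the gas phase.

How do the two carbon-sulfur bonds compare over the stretch? C5-S2 is half changed at 43% of the stretch of the path in which the bonds change. C7-S2 is half changed at 52% of that stretch. As to the sequence, the blind forecast that C5-S2 would change before C7-S2 along the path has the numbers leaning in its favour: they put C5-S2 ahead, though not by enough on every measure for a firm call.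

One thing remains, the shape of the path. The forecast that the path would run in one stage holds: along the path the bonds change in one stage. Oxidised sulfur needs a larger basis than def2-SVP. With the geometries unchanged, a better level, ωB97M-V/def2-TZVP, gives this step a reaction energy of +15.0 kcal/mol.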